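The two reactions share one partner, `C=C[C:4]#[N+:6][O-:5]`, and differ in the other. That other partner is `O=C1C=CC(=O)[C:8](F)=[CH:7]1` in the fluoro member and `O=C1C=CC(=O)[C:8](Cl)=[CH:7]1` in the chloro member. Its ring carries two carbonyl groups and two double bonds, and the halogen sits on C8, a carbon of one of those double bonds. C7, the other end of that double bond, carries a hydrogen. Each of these two carbons stands next to a carbonyl group.

Which bonds must change? C4, the carbon of the triple bond, forms a new bond to C8, and O5 forms a new bond to C7. C8-C7 drops to a single bond, C4-N6 drops to a double bond, and a ring of five atoms closes through C4, N6, O5, C7 and C8. The group that changes therefore stands on an atom that gains a bond, and its neighbour gains the other one. The second double bond of the quinone ring and the vinyl group on C4 stay as drawn.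

What does a swap of halogen on C8 do to the barrier? The forecaster reasoned that both halogens would make the double bond a better partner for C4. It thought fluorine would also donate into the double bond and push its empty orbital back up, and it expected chlorine to pull that level down. The forecaster pictured negative charge building at C7. It argued that the lone pairs of a neighbouring fluorine would be destabilising, while chlorine should accommodate that charge more comfortably. The forecaster expected the chloro member to have the lower barrier by a moderate margin.

Unless something else is named, an energy here is an electronic energy at ωB97M-V/def2-TZVP on geometries from B3LYP-D3(BJ)/def2-SVP in the gas phase, and a barrier is counted from the separated molecules. On the order of the two barriers, the blind forecast that the chloro member would have the lower barrier holds: the barrier in electronic energy above the separated molecules at ωB97M-V/def2-TZVP//B3LYP-D3(BJ)/def2-SVP in the gas phase for the fluoro member, 13.3 kcal/mol, is higher than that for the chloro member, 11.7 kcal/mol. The blind forecast of 1.5 kcal/mol for the gap by which the chloro member would lie below the other, both barriers taken in electronic energy above the separated molecules at ωB97M-V/def2-TZVP//B3LYP-D3(BJ)/def2-SVP in the gas phase, came out 0.1 kcal/mol too small, which counts as a hit. From one halogen to the other, the barrier in electronic energy above the separated molecules at ωB97M-V/def2-TZVP//B3LYP-D3(BJ)/def2-SVP in the gas phase of the fluoro member lies 1.6 kcal/mol above that of the chloro member.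

Now the transition states, each with its ring of five reacting atoms. By bond order is meant the Wiberg bond order in the IAO basis, by charge the IAO charge, at B3LYP-D3(BJ)/def2-SVP. The atom to look at is C8, where the halogen stands. The charge on C8 at the transition state of the chloro member, -0.07 e, is more negative than that at the transition state of the fluoro member, 0.23 e. Beside it stands C7, with its hydrogen. The charge on C7 at the transition state of the chloro member, -0.13 e, is more positive than that at the transition state of the fluoro member, -0.17 e.

What of the new bonds C4-C8 and O5-C7, and of the atoms C4 and O5 at their ends? The two members are about the same in the mean share of their change in bond order that the two forming bonds have made, the charge on C4 and the charge on O5, all at the transition state.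

How evenly do the bonds change in each member? The fluoro member shows a synchronicity of 0.87 at the transition state of the fluoro member, and the chloro member shows a synchronicity of 0.92 at the transition state of the chloro member.

Where on the path do these saddle points lie? The transition state is early in both members.

Where does the step end, once the new ring has closed? The reaction energy in electronic energy between the separate, relaxed molecules of the two sides at ωB97M-V/def2-TZVP//B3LYP-D3(BJ)/def2-SVP in the gas phase for the chloro member, -38.3 kcal/mol, and that for the fluoro member, -39.0 kcal/mol, are about the same.

A second pair of barriers stands beside the first: the barrier in electronic energy above the separated molecules at B3LYP-D3(BJ)/def2-SVP in the gas phase for the chloro member, 7.1 kcal/mol, is lower than that for the fluoro member, 8.5 kcal/mol.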